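Look at the two reactants as drawn: `[O:6]=[CH2:9]` and `CN(N)[C:8](N)([NH2:2])[CH3:1]`. What sits on the reacting atoms? C8 is a saturated carbon with four substituents: the methyl group C1, the amino nitrogen N2 that bears H2, a second amino group, and the methylated nitrogen of a hydrazine unit. The partner is formaldehyde, whose carbon C9 is doubly bonded to O6 and otherwise carries only hydrogens.

Now set the products beside them: `[H]/[N:2]=[C:8](\N)N(C)N` and `[OH:6][CH2:9][CH3:1]`. Which bonds have to change? C9-C1 forms and O6-H2 forms. C1-C8 breaks and H2-N2 breaks. C8-N2 rises to a double bond, and C9-O6 drops to a single bond. Count the atoms involved, C1, C8, N2, H2, O6 and C9, and you have a ring of six atoms at the transition state. A methyl group and a hydrogen change hands, and ethanol appears on the product side.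

What would you say from the structures alone? A forecaster who saw no number reasoned that a methyl carbon bridging two carbons should bond poorly to both. It reasoned that handing over a carbon should cost more than handing over a hydrogen. The forecaster judged the shift of hydrogen from nitrogen to oxygen to be the easy part, and it thought that this ease could not make up for the cost of cleaving a carbon-carbon single bond. The barrier was therefore expected to lie above what hydrogen shifts usually ask. On geometry, the forecaster argued that the methyl group should be essentially detached before it could bond to its new carbon, so that the breaking carbon-carbon bond would be strongly stretched. It thought that the hydrogen would have left its nitrogen less completely, since the nitrogen lone pair should only become a double bond once the methyl group is mostly gone. The carbon-carbon cleavage was thus expected to be the more advanced of the two breaking events.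

How does the saddle point look? The calculation gives lengths of 2.39 Å for C9-C1 and 1.67 Å for O6-H2 and 2.48 Å for C1-C8 and 1.04 Å for H2-N2 at the transition state. On the breaking carbon-carbon bond: the forecast of 2.10 Å for C1-C8 was 0.38 Å too short. On the bond from nitrogen to hydrogen: the forecast of 1.20 Å for H2-N2 was 0.16 Å too long.

Distances are one measure; how far has each bond come? A word on terms: by bond order is meant the Wiberg bond order in the IAO basis, by charge the IAO charge, at B3LYP-D3(BJ)/def2-SVP on the data set's geometries. For the methyl group's two bonds, C1-C8 stands at 69% of its change in bond order at the transition state, and C9-C1 stands at 33% of its change in bond order. For the hydrogen's two bonds, H2-N2 stands at 16% of its change in bond order, and O6-H2 stands at 12% of its change in bond order. On the two breaking bonds: the blind forecast that C1-C8 would be further along than H2-N2 at the transition state holds: at the transition state, C1-C8 is further along than H2-N2. What does the methyl carbon carry while it sits between its two partners? The calculation finds C1 with a charge of -0.66 e at the transition state and C8 with a charge of 0.38 e. Over the whole ring, the four forming and breaking bonds have made 33% of their change in bond order on average, and the saddle point is early. The calculation also gives a synchronicity of 0.62 at the transition state.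

Only now the energies. The convention: energies are given in electronic energy at B3LYP-D3/TZVP in the gas phase, unless something else is named, and a barrier is counted from the separate reactants, each as the data set optimised it on its own. The saddle point and the energies, at B3LYP-D3/TZVP, come from the RGD1 data set, which assigned the saddle point to this reaction with a trained classifier and reports no path followed from it at a DFT level; ours, on the data set's geometries, are the bond orders and charges, at B3LYP-D3(BJ)/def2-SVP. How high is the climb? The calculation gives a barrier in electronic energy at B3LYP-D3/TZVP in the gas phase (above the separate reactants, each as the data set optimised it on its own) that comes to 53.0 kcal/mol. On that height: the blind forecast of 55.0 kcal/mol for the barrier in electronic energy at B3LYP-D3/TZVP in the gas phase (above the separate reactants, each as the data set optimised it on its own) was 2.0 kcal/mol too high, which counts as a hit. How do the two sides compare? The calculation gives a -14.0 kcal/mol reaction energy in electronic energy at B3LYP-D3/TZVP in the gas phase (between the molecules of the two sides, each as the data set optimised it on its own). For the way back, the calculation gives a reverse barrier of 67.0 kcal/mol in electronic energy at B3LYP-D3/TZVP in the gas phase (above the separate products, each as the data set optimised it on its own). A second calculation, at the more reliable ωB97M-V/def2-TZVP//B3LYP-D3(BJ)/def2-SVP and with each molecule at its lowest located minimum, gives this step a forward barrier of 62.9 kcal/mol.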